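`C[N:3](N)[CH:8](C)[CH:2](N)[OH:7]`

Which bonds have to be made and broken among C2, N3, C8 and O7 in `C[N:3](N)[CH:8](C)[CH:2](N)[OH:7]>>C[N:3](N)[CH:2](N)[CH:8](C)[OH:7]`? The steps of one class all share one pattern of changing bonds between the same elements; in this step a carbon-nitrogen bond forms, a carbon-oxygen bond forms, a carbon-nitrogen bond breaks and a carbon-oxygen bond breaks; the members are steps that start from one molecule, taken from two public data sets and computed anew. In the steps of one class the same bonds change and the same ones share an atom; the members have at most 10 non-hydrogen atoms. The reactant `C[CH:8]([CH:2](N)[OH:7])[N:3](C)N` is an open chain of three carbons, with no ring and no formal charge. One end of the chain is a methyl group. The middle carbon, C8, bears that methyl group, one hydrogen and the nitrogen N3. N3 carries a methyl group of its own and an amino group, which gives a nitrogen-nitrogen bond next to C8. The third carbon, C2, bears one hydrogen, an amino group and the hydroxyl oxygen O7. The oxygen O7 and the nitrogen N3 therefore stand on neighbouring carbons. Two bonds break, C2-O7 and C8-N3, and two bonds form, C2-N3 and C8-O7. At the saddle point the reacting atoms form a ring of four atoms. In the product `C[CH:8]([OH:7])[CH:2](N)[N:3](C)N`, C2 now bears two nitrogen atoms, N3 and that of its amino group, while C8 now bears the hydroxyl oxygen O7 beside its methyl group. Gas phase, electronic energies, barriers from the minimum at the reactant end of the path; the geometries come from B3LYP-D3(BJ)/def2-SVP. This step's barrier is 94.1 kcal/mol at M06-2X/def2-TZVP and 90.7 kcal/mol at ωB97M-V/def2-TZVP: it moves by -3.4 kcal/mol. Eight of ten of the 107 steps of its class computed alike show a move between -3.6 kcal/mol and -0.8 kcal/mol, with a median of -2.1 kcal/mol: this step lies inside that span. For a next step computed alike expect the barrier at ωB97M-V/def2-TZVP within 1.5 kcal/mol of its barrier at M06-2X/def2-TZVP plus the class's median: it held in eight of ten or more of these steps. If nothing is added, this step's barrier at M06-2X/def2-TZVP is 3.4 kcal/mol off the one at ωB97M-V/def2-TZVP; once the median is added the distance is 1.3 kcal/mol (the sum: 92.0 kcal/mol): within the allowance. This step is itself among the 107 steps counted.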